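`[H]/N=C(C)\[CH:6]=[CH:2]\[CH2:5]C`

The bonds to be made are C2-H5 and C5-C6, the bond to be broken is C5-H5, and the reaction that asks for them is drawn as `[H]/N=C(C)\[CH:6]=[CH:2]\[CH2:5]C>>[H]/N=C(/C)[CH:6]1[CH2:2][CH:5]1C`. C2-C6, a double bond as drawn, drops to a single bond.

On the left stands an open chain. C5 carries a methyl group, H5 and a further hydrogen; C2 is bonded to both C5 and C6; and C6 is joined to the imine carbon, which carries a methyl group and the nitrogen with its hydrogen. On the right, the former H5 stands on C2, the methyl group stays on C5 and the imine group stays on C6. C2 is still bonded to both C5 and C6, and the new C5-C6 bond closes the chain, so a three-membered ring is what the drawn structures ask for. The carbon-nitrogen double bond is drawn on both sides and stands outside that ring. At the transition state the reacting atoms form a ring of four atoms.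

Bond orders are Wiberg bond orders in the IAO basis. Where does the transition state lie? The transition state comes at 22% of the stretch of the path in which the bonds change.

How far have the bond changes come there? Judged by how far the bond changes have come at the transition state, 22% on average (under 40% early, over 60% late), the transition state is early; the per cent of the stretch says where it lies on the way, which is another measure.

Three bonds are made or broken: C5-C6, C2-H5 and C5-H5. Which of them has come further at that place? C5-C6 is further along than C2-H5 at the transition state, and at the transition state, C5-C6 is further along than C5-H5.

Energies come next. Barriers are counted from the minimum at the reactant end of the path; unless something else is named they are given in electronic energy, in the gas phase, at B3LYP-D3(BJ)/def2-SVP. In the calculation, how high does the path stand at the transition state, and where do C5, C6, C2 and H5 stand there? 22% into the stretch of the path in which the bonds change, the electronic energy at B3LYP-D3(BJ)/def2-SVP in the gas phase stands at 92.0 kcal/mol above the minimum at the reactant end of the path; C2-H5 is 2.00 Å long (bond order 0.03), C5-C6 is 1.85 Å long (0.55), C5-H5 is 1.10 Å long (0.89).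

In the calculation the step has a barrier of 92.0 kcal/mol in electronic energy above the minimum at the reactant end of the path at B3LYP-D3(BJ)/def2-SVP in the gas phase. Beside it stands a barrier of 87.2 kcal/mol in electronic energy above the minimum at the reactant end of the path at ωB97M-V/def2-TZVP//B3LYP-D3(BJ)/def2-SVP in the gas phase.

The transition state is one place on the path, and the same three bonds can be followed along all of it. Do the bonds change together or one after the other? Along the path C2-H5 lags behind C5-C6, and along the path C5-H5 lags behind C5-C6.

For each bond, the calculation names a place on the path. C5-C6 is half changed at 19% of the stretch of the path in which the bonds change; C2-H5 is half changed at 90% of that stretch; C5-H5 is half changed at 89% of that stretch. The path runs in two stages through a single transition state, with no minimum between them.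

The atom to look at now is H5, on C2-H5 and on C5-H5. 49% into the stretch of the path in which the bonds change, the electronic energy at B3LYP-D3(BJ)/def2-SVP in the gas phase stands at 86.3 kcal/mol above the minimum at the reactant end of the path; C2-H5 is 1.90 Å long (bond order 0.07), C5-C6 is 1.61 Å long (0.84), C5-H5 is 1.12 Å long (0.86). The point at 49% of that stretch is not the path's end: its energy stands 76.1 kcal/mol above the minimum at the product end of the path. The step has a reaction energy in electronic energy between the minima at the two ends of the path at B3LYP-D3(BJ)/def2-SVP in the gas phase that comes to 10.2 kcal/mol.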